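The molecule `CC[C:5]#[N+:2][O-:9]` carries an ethyl group on C5, and its chain of C5, N2 and O9 ends in a formally negative oxygen beside a formally positive nitrogen. It meets a cyano compound in each of two reactions, `CC[C:5]#[N+:2][O-:9].FC(F)(F)[C:6]#[N:8]>>CC[c:5]1[n:2][o:9][c:6](C(F)(F)F)[n:8]1` and `CC[C:5]#[N+:2][O-:9].Fc1cc(F)cc([C:6]#[N:8])c1>>CC[c:5]1[n:2][o:9][c:6](-c2cc(F)cc(F)c2)[n:8]1`. The two reactions differ in one group, the group on C6: trifluoromethyl in one member, 3,5-difluorophenyl in the other. In both, C5-N8 forms and O9-C6 forms, closing a ring of five atoms that holds C5, N2, O9, C6 and N8. The varied group stands directly on C6, an atom of the new O9-C6 bond. C6 lies between that group and N8, the atom of the other new bond. What does this one exchange do to the barrier? Does O9-C6 alone differ between the members, or does C5-N8 differ as well?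

What follows is electronic energy at ωB97M-V/def2-TZVP on geometries from B3LYP-D3(BJ)/def2-SVP in the gas phase, with each barrier counted from the separated molecules, wherever nothing else is named. Going from the trifluoromethyl member to the 3,5-difluorophenyl member raises the barrier in electronic energy above the separated molecules at ωB97M-V/def2-TZVP//B3LYP-D3(BJ)/def2-SVP in the gas phase by 3.0 kcal/mol, from 8.5 kcal/mol to 11.5 kcal/mol.

Now the two transition states, taken one bond at a time. The bond at the exchanged site comes up for inspection: how long is O9-C6 at the saddle point of each member? O9-C6 at the transition state of the trifluoromethyl member, 2.08 Å, is shorter than that bond at the transition state of the 3,5-difluorophenyl member, 2.22 Å. The bond one atom away from that site is C5-N8, with N8 attached to C6. What distance does it show? C5-N8 at the transition state of the 3,5-difluorophenyl member, 2.05 Å, is shorter than that bond at the transition state of the trifluoromethyl member, 2.12 Å. How far has each bond come on its way to the product? The bond orders are of Wiberg's kind, in the IAO basis, at B3LYP-D3(BJ)/def2-SVP. Within one member, O9-C6 and C5-N8 are about equally far along at the transition state of the trifluoromethyl member. Set side by side, the two members are about the same in the share of its change in bond order that C5-N8 has made and the share of its change in bond order that O9-C6 has made, all at the transition state. On the path as a whole, the transition state is early in both members.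

Where does the step end? The end points are the rings as drawn, `CC[c:5]1[n:2][o:9][c:6](C(F)(F)F)[n:8]1` and `CC[c:5]1[n:2][o:9][c:6](-c2cc(F)cc(F)c2)[n:8]1`, and the reaction energy in electronic energy between the separate, relaxed molecules of the two sides at ωB97M-V/def2-TZVP//B3LYP-D3(BJ)/def2-SVP in the gas phase for the trifluoromethyl member, -64.3 kcal/mol, is lower than that for the 3,5-difluorophenyl member, -62.5 kcal/mol. And the C5-N8 distance at the transition state: does it go along with the barrier in this pair?

In this pair the lower barrier in electronic energy above the separated molecules at ωB97M-V/def2-TZVP//B3LYP-D3(BJ)/def2-SVP in the gas phase goes with the longer C5-N8 distance at the transition state.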